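Student: How high is the barrier for this fragmentation, and how does the number depend on the level it is quoted at?

Tutor: Let us read the bonds off the structures. In `[H]/N=[C:4](\C)[C:7](=C)/[CH:8]=[CH:2]\[NH2:5]` the hydrogen H5 sits on the amino nitrogen N5, and the imine carbon C4 is joined to C7. On the product side, C4-H5 forms, N5-H5 breaks and C4-C7 breaks. Between these ends the chain is redrawn as well: N5-C2 rises to a double bond, C8-C2 drops to a single bond, and C7-C8 rises to a double bond. One molecule thus gives two fragments, the small imine `[H]/N=[CH:4]\C` and the allene-bearing imine `[H]/[N:5]=[CH:2]/[CH:8]=[C:7]=C`. At the saddle point the reacting atoms form a ring of six atoms, running from H5 over N5, C2, C8 and C7 to C4.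

The saddle point and the minima on both sides of it were optimised at B3LYP-D3(BJ)/def2-SVP, and every other level named below is a single point on those structures. Two questions are open. What does it cost to move H5 across while the carbon skeleton is cut? And what do the other levels give for the same saddle point?

A word on conventions comes before any energy: what follows is electronic energy at B3LYP-D3(BJ)/def2-SVP in the gas phase wherever nothing else is named, with each barrier counted from the minimum at the reactant end of the path.

Now the barriers. The geometry's own level yields a barrier of 77.4 kcal/mol in electronic energy above the minimum at the reactant end of the path at B3LYP-D3(BJ)/def2-SVP in the gas phase. The same functional and basis set, taken bare of the D3(BJ) term, yields a barrier of 78.1 kcal/mol in electronic energy above the minimum at the reactant end of the path at B3LYP/def2-SVP//B3LYP-D3(BJ)/def2-SVP in the gas phase. The third level in the set gives a barrier of 78.4 kcal/mol in electronic energy above the minimum at the reactant end of the path at ωB97M-V/def2-TZVP//B3LYP-D3(BJ)/def2-SVP in the gas phase.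

The reaction energies come next, in the same order of levels. For the split into two fragments the calculation finds a reaction energy of 40.4 kcal/mol in electronic energy between the minima at the two ends of the path at B3LYP-D3(BJ)/def2-SVP in the gas phase. Then comes a reaction energy of 37.4 kcal/mol in electronic energy between the minima at the two ends of the path at B3LYP/def2-SVP//B3LYP-D3(BJ)/def2-SVP in the gas phase. The third value is a reaction energy of 36.1 kcal/mol in electronic energy between the minima at the two ends of the path at ωB97M-V/def2-TZVP//B3LYP-D3(BJ)/def2-SVP in the gas phase.

That leaves the shift against the geometry's own level: going from B3LYP-D3(BJ)/def2-SVP to B3LYP/def2-SVP//B3LYP-D3(BJ)/def2-SVP, in electronic energy in the gas phase, moves the barrier, counted from the minimum at the reactant end of the path, by 0.7 kcal/mol, which counts as about the same.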